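What stands at the reactant end of the path, before any bond has started to change? The reaction as drawn is `COc1ccccc1[C:5]1=[C:9](C#N)[C@H:4]2O[C@@H:2]1[CH:1]=[CH:3]2>>COc1ccccc1[C:5]#[C:9]C#N.o1[cH:4][cH:3][cH:1][cH:2]1`. The step drawn here, read from left to right, is a retro-Diels-Alder loss of an alkyne from a 7-oxanorbornadiene to a furan.

How is the reactant built? Its carbon skeleton is a six-membered ring, which runs C2, C5, C9, C4, C3, C1 and back to C2. A single oxygen atom bridges C2 and C4 across that ring, and this bridge divides the skeleton into two five-membered rings that share the oxygen. C2 and C4 are the bridgeheads, and each carries one hydrogen. Two links of two carbons run between them: C5-C9 and C3-C1, each drawn as a carbon-carbon double bond.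

What does each of these atoms bear? C5 carries a benzene ring, and that ring has a methoxy group on the carbon next to the one attached to C5. C9 carries a cyano group. The other link is bare: C3 and C1 each carry one hydrogen. Seen from the bridgeheads, C4 has the cyano-bearing C9 as its neighbour, and C2 has the aryl-bearing C5 as its neighbour. Each bridgehead also holds the oxygen.

Which bonds break? There are two, C4-C9 and C2-C5, and each joins a bridgehead to an atom of the substituted link. The two are different as drawn: C4-C9 ends at the carbon with the cyano group, and C2-C5 ends at the carbon with the aryl group. No new connection between atoms is made anywhere in this step.

What becomes of the bonds that stay? C5-C9 rises to a triple bond. C4-C3 rises to a double bond, and so does C1-C2. C3-C1 drops to a single bond. The bonds from the oxygen to C2 and C4 stay in place and are absent from the list of changes.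

What leaves at the far end of the path? Two molecules do. One is the alkyne `COc1ccccc1[C:5]#[C:9]C#N`, which holds C5 and C9, with the methoxy-bearing aryl group on C5 and the cyano group on C9. The other is the furan `[cH:1]1[cH:3][cH:4]o[cH:2]1`, a five-membered ring of the oxygen, C4, C3, C1 and C2, in which each of the four carbons carries one hydrogen and no other group.

Energies are electronic, at B3LYP-D3(BJ)/def2-SVP in the gas phase, counted from the minimum at the reactant end of the path; how far a bond has come means the share made of its change in Wiberg bond order between the path's two ends. 33.4 kcal/mol up to the saddle point, +7.9 kcal/mol from end to end of the path. The saddle point has C4-C9 at 2.25 Å (bond order 0.32) and C2-C5 at 2.08 Å (bond order 0.42).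

At the saddle point the two breaking bonds have come 61% of their way on the mean; its class, 90 steps computed alike, has a median of 60%, with eight of ten from 59% to 62%: this step lies at the upper edge of that span, within a point of its end. Up to a reaction energy of +11.2 kcal/mol, their median, these steps make up the less uphill half, with saddle points at a median of 60%; the other half at 61%: within a point of each other: in this class the two halves do not part; this step is of the less uphill half. Three classes, computed alike and ordered by their median reaction energies, each with that median and, behind it, the median of how far the bonds have come at its saddle points: a 1,3-dipolar cycloaddition of an azomethine imine to an alkyne, 57 steps: -58.7 kcal/mol, 24%; a [3,3]-sigmatropic rearrangement of an allylic cyanate or thiocyanate to an isocyanate or isothiocyanate, 162 steps: -29.8 kcal/mol, 38%; this step's class, 90 steps: +11.2 kcal/mol, 60%. On a next step of this step's class allow for 2 points to either side of the class's median: eight of ten or more of its steps lie within that. On the same geometries the more reliable ωB97M-V/def2-TZVP gives this step a barrier of 40.5 kcal/mol and a reaction energy of +13.4 kcal/mol. At ωB97M-V/def2-TZVP the median reaction energy for this step's class would be about +14 kcal/mol in place of +11.2 kcal/mol.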